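Which bond has to be made here, and which has to be broken? Read them off this reaction: `CC(C)C[C:3](=[CH2:7])[CH-:9][N+:2]#[C:1]C>>CC(C)C[C:3]1=[CH:9][N:2]=[C:1](C)[CH2:7]1`. As drawn, from left to right, this step is a 1,5-electrocyclisation of a C-vinyl nitrile ylide. The one new bond is C1-C7, and none has to break.

What do you see on the left? You see an open chain with two formal charges: N2 is positive and C9 is negative. C9 bears one hydrogen and links N2 to C3. N2 is triple-bonded to C1, and C1 carries a methyl group. C3 carries an isobutyl group and a double bond to C7, a methylene end. C1 and C7 are the two atoms that have to meet.

And on the right? C1-C7 closes a ring of five atoms: C3, C9, N2, C1 and C7. C3-C7 drops to a single bond, C9-C3 rises to a double bond, and C1-N2, triple on the left, is double on the right. Neither N2 nor C9 bears a formal charge in the product.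

Measured from the reactant at its lowest located minimum, the two barriers share one level, B3LYP-D3(BJ)/def2-SVP in the gas phase, which also gave geometries and harmonic frequencies; in this class one molecule passes through the saddle point. A barrier with zero-point energy is the electronic barrier plus the change in the energy that vibrations retain at absolute zero. The electronic barrier of this step, 13.3 kcal/mol, becomes 12.7 kcal/mol with zero-point energy: the correction amounts to -0.6 kcal/mol. Four in five of 73 counted steps of the class show a correction from -0.6 kcal/mol to -0.3 kcal/mol, median -0.5 kcal/mol; this step's correction lies at the lower end of that range. The rule to carry over: electronic barrier less 0.5 kcal/mol gives the barrier with zero-point energy, within 0.2 kcal/mol for at least four in five counted steps. Here: 13.3 kcal/mol less 0.5 kcal/mol leaves 12.8 kcal/mol, against 12.7 kcal/mol computed: 0.1 kcal/mol apart, inside the margin.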